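Two bonds have to break in `COC(OC)[C@@:1]1(C)[CH2:8][O:3][C:9]1=O>>COC(OC)[C:1](C)=[C:9]=O.[CH2:8]=[O:3]`: C1-C8 and O3-C9. No new bond forms between atoms that were apart. C1-C9 rises to a double bond, and C8-O3 rises to a double bond. The step is therefore one of cutting, and the remaining links of the ring are what change their character.

What does the starting molecule look like around these bonds? It is a lactone with a four-membered ring, made of C1, C8, O3 and C9. C9 is the carbonyl carbon of the ester group: it carries the exocyclic oxygen and is bonded to the ring oxygen O3. C8 is a methylene group between C1 and O3. C1 is a quaternary carbon that bears C8, C9, a methyl group and a dimethoxymethyl group, and it is a stereocentre as drawn.

Where do the atoms go? The two bonds that break lie opposite each other in the ring and share no atom, so the ring falls into two fragments of two ring atoms each. One fragment holds C8 and O3. C8 has its two hydrogens and O3 has no other partner, so this fragment leaves as formaldehyde. The other fragment holds C1 and C9. C9 still has its exocyclic oxygen, so it ends with two double bonds, one to that oxygen and one to C1, and the product is a ketene. C1 still has the methyl group and the dimethoxymethyl group, and it is no longer a stereocentre.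

What stays out of the change? The methyl group, the two methoxy groups and the carbon that holds them are attached in the same way on both sides of the arrow. Every species as drawn is neutral, with no formal charge. The whole change is confined to the ring.

Each number in a solvent rests on single points at the gas-phase geometries, in electronic energy at B3LYP-D3(BJ)/def2-SVP, and is set against the gas phase; the barrier is counted from the minimum at the reactant end of the path; up to 0.5 kcal/mol counts as about the same. The calculation gives this ring cleavage a barrier of 58.5 kcal/mol in the gas phase.

For acetonitrile, the conductor-like model raises the barrier by 0.8 kcal/mol; SMD raises it by 1.3 kcal/mol. For toluene, the conductor-like model raises the barrier by 0.4 kcal/mol; SMD raises it by 0.8 kcal/mol: the first counts as about the same as in the gas phase. Between the two solvents in the conductor-like model the barrier differs by 0.4 kcal/mol, which counts as about the same.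

The charges are IAO charges. The labelled atoms are C1, C8, O3 and C9, the atoms of the lactone ring as drawn, and at them C1-C8 and O3-C9 break, and C1-C9 and C8-O3 each rise to a double bond. At the transition state the labelled atoms bear 0.22 e more charge, signs aside, than at the reactant end of the path. Take 100 steps computed alike whose labelled atoms bear over 0.10 e more charge, signs aside, at the transition state: acetonitrile in the conductor-like model lowers the barrier in 64 of them, leaves it about the same in 20 and raises it in 16; this step is among the 16 with the higher barrier; in SMD acetonitrile raises this step's barrier.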